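Which bonds have to be made and which broken in `C[C:6](=[CH2:5])[C:3](C)=[N+:4]=[N-:1]>>C[C:6]1=[C:3](C)[N:4]=[N:1][CH2:5]1`? As drawn, from left to right, this step is a 1,5-electrocyclisation of a vinyldiazo compound to a 3H-pyrazole. One new bond has to be made, C5-N1, and none breaks. What are you starting from? The reactant has no ring: the methylene end C5 is double-bonded to C6, which carries a methyl group. C6 is joined by a single bond to C3, which carries the second methyl group and the diazo unit. In that unit C3 is double-bonded to N4, N4 bears the positive charge, and the terminal N1 bears the negative charge. Where do the double bonds go? C5-C6 drops to a single bond, C6-C3 rises to a double bond, and C3-N4 drops to a single bond. What do you get? A five-membered ring closed by C5-N1, with both formal charges gone. Geometries from B3LYP-D3(BJ)/def2-SVP; on them electronic energies in the gas phase, barriers from the reactant at its lowest located minimum. +0.3 kcal/mol: by so much this step's barrier moves from B3LYP-D3(BJ)/def2-SVP, 25.7 kcal/mol, to ωB97M-V/def2-TZVP, 26.0 kcal/mol. Computed alike, 99 steps of its class show a median move of +0.7 kcal/mol; the middle eight tenths reach from -0.3 kcal/mol to +1.2 kcal/mol: this step lies inside that span. Here the allowance outweighs the class's median move, +0.7 kcal/mol; what carries over to a next step computed alike is the barrier at B3LYP-D3(BJ)/def2-SVP plus the class's median, with an allowance of 1.0 kcal/mol, as an estimate of the barrier at ωB97M-V/def2-TZVP: in the class itself that held for eight of ten or more of the steps. With no median added, this step's two barriers, 25.7 kcal/mol and 26.0 kcal/mol, are 0.3 kcal/mol apart; the class's median added gives a sum of 26.4 kcal/mol, 0.4 kcal/mol away: within the allowance; for this one step adding the median widens the miss. The 99 steps counted include this step.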